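The 4-cyanophenyl member is `N#Cc1ccc([C:5]2([C:8](=O)[N:1]=[N+:4]=[N-:3])CC2)cc1>>N#Cc1ccc([C:5]2([N:1]=[C:8]=O)CC2)cc1.[N:4]#[N:3]`, and the methoxymethyl member is `COC[C:5]1([C:8](=O)[N:1]=[N+:4]=[N-:3])CC1>>COC[C:5]1([N:1]=[C:8]=O)CC1.[N:4]#[N:3]`. One class holds both reactions shown: taken from left to right as drawn, either one is a Curtius rearrangement.

The single change between the two structures is the group on C5: a 4-cyanophenyl group in the 4-cyanophenyl member, a methoxymethyl group in the methoxymethyl member. On the left-hand side of each reaction stands one molecule, an acyl azide: C5 is a carbon of a three-membered ring and carries the carbonyl carbon C8, and C8 carries the azide chain N1, N4, N3 through N1. On the right-hand side stand two molecules. One is an isocyanate, in which C5 carries N1 and the chain runs from N1 through C8 to the oxygen; the other is molecular nitrogen, made up of N4 and N3. In both reactions the right-hand side has the new bond C5-N1, while C5-C8 and N1-N4 are gone. C8-N1 rises to a double bond, and N4-N3 rises to a triple bond. The changed group sits directly on C5, an atom whose bonds change, on both sides of each reaction: next to C8 on the left-hand side, next to N1 on the right-hand side. In the 4-cyanophenyl member a carbon of the benzene ring is bonded to C5, and the cyano group stands further off, at the para position. In the methoxymethyl member a methylene carbon is bonded to C5, and the ether oxygen and its methyl group stand further off.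

In the solvent model no structure is relaxed again: reactants and products stand as optimised in the gas phase; the reaction energies compared are electronic ones, from the single level B3LYP-D3(BJ)/def2-SVP; either member's reaction energy is a difference between the separate, relaxed molecules of the two sides: right-hand side less left-hand side; lower means further towards the negative; at 1.0 kcal/mol or less apart, two reaction energies are too close to call. In the gas phase the 4-cyanophenyl member shows a reaction energy of -40.4 kcal/mol, the methoxymethyl member one of -41.7 kcal/mol; the two differ by 1.3 kcal/mol, with the methoxymethyl member the lower. In a conductor-like polarizable continuum model of acetonitrile, -39.5 kcal/mol is computed as the reaction energy of the 4-cyanophenyl member, -42.6 kcal/mol as that of the methoxymethyl member; the two differ by 3.1 kcal/mol, with the methoxymethyl member the lower. Subtracting the 4-cyanophenyl member's reaction energy from the methoxymethyl member's gives the energy of a formal exchange: the methoxymethyl member's reaction forwards, the 4-cyanophenyl member's backwards. The shifts from the gas phase to the conductor-like model of acetonitrile are +0.9 kcal/mol (the 4-cyanophenyl member) and -0.9 kcal/mol (the methoxymethyl member); the difference was -1.3 kcal/mol and becomes -3.1 kcal/mol: a change of 1.8 kcal/mol. The count for this class covers 297 pairs built from 203 reactions: 0.4 kcal/mol is the median size of a difference's change, 0.6 kcal/mol that of a reaction energy's shift; in eight pairs out of ten the change is 0.9 kcal/mol or less; of 148 pairs with a lower member in the gas phase, that member is still the lower in the conductor-like model of acetonitrile in 124, the other one in none, and the call is too close in 24; that count includes this pair. On a further pair from this class, carry the difference in the gas phase over unchanged; eight times out of ten the difference in the conductor-like model of acetonitrile lies within 0.9 kcal/mol of that; in 124 of the 148 ranked pairs the lower member stays the same; for a single reaction energy the median shift is 0.6 kcal/mol, above the difference's 0.4 kcal/mol yet under two times that; the counts compare one setting with the other and give no verdict on the continuum model. In this pair the difference changes by 1.8 kcal/mol, outside the rule's 0.9 kcal/mol; the ranking is the same both times: the methoxymethyl member lies lower in the gas phase and in the conductor-like model of acetonitrile.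

How often such an estimate holds was counted on some computed cases of the class; for further cases it may hold less often.

On the same geometries the more reliable ωB97M-V/def2-TZVP gives gas-phase reaction energies of -49.6 kcal/mol for the 4-cyanophenyl member and -51.2 kcal/mol for the methoxymethyl member.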